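The forecaster saw this drawing, and I start from it too: `[CH2:1]=[NH+:2][CH2-:5].C[C:9](CO)=[CH2:7]>>C[C@@:9]1(CO)[CH2:5][NH:2][CH2:1][CH2:7]1`. The step drawn here, read from left to right, is a 1,3-dipolar cycloaddition of an azomethine ylide to an alkene. Partner A is `[CH2:1]=[NH+:2][CH2-:5]`, which bears C1, N2 and C5, and partner B is `[CH2:7]=[C:9](C)CO`, which bears C7 and C9.

The forecaster thought of energy before anything else. The forecaster reasoned that trading a carbon-carbon double bond and a zwitterionic ylide for two single bonds and a neutral ring would release a great deal of energy. It reasoned that such a release should push the transition state toward the reactant side. The forecaster concluded that the transition state would be early.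

Now I read the structures for myself. Two bonds form, C1-C7 and C5-C9. A ring of five atoms closes. C7-C9 drops to a single bond. C1-N2 drops to a single bond. C1 and C5 carry no substituents. C7 is a bare methylene. C9 bears a methyl group and a hydroxymethyl group, and it ends as a quaternary carbon. I commit to that reading and go back to the forecast.

The forecaster reasoned that any difference between the two forming bonds would have to come from the alkene. The forecaster argued that bond formation at the more substituted C9 would be disfavoured. It reasoned that the alkyl groups would push electron density toward C7. The forecaster expected C7 to be the better site for the ylide terminus. So C1-C7 was expected to be clearly shorter than C5-C9. For the barrier, the forecaster judged the unsubstituted ylide to be a very reactive dipole. It reasoned that a simple alkyl alkene would be unactivated but still a workable partner. The forecaster expected the barrier to sit a bit above that of bare ethylene, since a quaternary center must form at C9.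

Now the calculation. What kind of path is it? The path runs in one stage. The saddle point on that path has a single imaginary frequency of 292i cm-1.

How long are the forming bonds there? I take the methylene end first. The optimised structure has C1-C7 measuring 2.51 Å at the transition state. The forecast of 2.20 Å for C1-C7 is 0.31 Å shorter than the calculated value.

I move on to the quaternary end. The same structure has C5-C9 measuring 2.46 Å. The forecast of 2.45 Å for C5-C9 is 0.01 Å shorter than the calculated value and counts as a hit. I set the two side by side: C5-C9 at the transition state, 2.46 Å, is shorter than C1-C7, 2.51 Å. For scale, the ring in the calculation has C1-C7 measuring 1.55 Å at the product end of the path and C5-C9 measuring 1.56 Å.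

Lengths are done. I turn to the electrons. Charges are IAO charges and bond orders are Wiberg bond orders in the IAO basis, at B3LYP-D3(BJ)/def2-SVP. The saddle point carries C1-C7 with a bond order of 0.25 at the transition state and C5-C9 with a bond order of 0.24. Among the bonds already present I find C1-N2 with a bond order of 1.35, N2-C5 with a bond order of 1.35 and C7-C9 with a bond order of 1.65.

How far along is the step? The two forming bonds have made 23% of their change in bond order on average. At the transition state, C1-C7 and C5-C9 are about equally far along. The blind forecast that the transition state would be early holds: this is an early transition state.

Where does the charge go? Partner A has given up 0.13 e of charge at the transition state. On the other side, partner B has taken up 0.13 e of charge at the transition state.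

Now the energies. Energies are given in electronic energy at ωB97X-D/def2-TZVP//B3LYP-D3(BJ)/def2-SVP in the gas phase and a barrier is counted from the complex of the two partners, unless something else is named. What does it cost to bring each partner into shape? The saddle point demands 5.4 kcal/mol of electronic energy to distort partner A into its transition-state shape at B3LYP-D3(BJ)/def2-SVP in the gas phase. It also demands 7.8 kcal/mol of electronic energy to distort partner B into its transition-state shape at B3LYP-D3(BJ)/def2-SVP in the gas phase. Against these stands an electronic interaction energy of -14.0 kcal/mol between the two distorted partners at the transition state at B3LYP-D3(BJ)/def2-SVP in the gas phase.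

I look at the whole step next. Its two ends are separated by a reaction energy of -66.1 kcal/mol between the minima at the two ends of the path, in electronic energy at ωB97X-D/def2-TZVP//B3LYP-D3(BJ)/def2-SVP in the gas phase.

One question remains: how high is the pass? Level after level on the same structures (the saddle point and the minima on both sides, from B3LYP-D3(BJ)/def2-SVP), the barrier in electronic energy above the complex of the two partners in the gas phase reads 3.8 kcal/mol at B3LYP-D3(BJ)/def2-SVP, 3.2 kcal/mol at M06-2X/6-31G(d), 5.6 kcal/mol at M06-2X/def2-TZVP, 5.9 kcal/mol at ωB97X-D/6-311+G(d,p) and 6.9 kcal/mol at ωB97X-D/def2-TZVP. The blind forecast of 10.0 kcal/mol for the barrier in electronic energy above the complex of the two partners at ωB97X-D/def2-TZVP//B3LYP-D3(BJ)/def2-SVP in the gas phase lies 3.1 kcal/mol over the calculated value.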